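I start from the drawing: `[N-:3]=[N+:9]=[O:8].Clc1cccc([C:2]#[CH:6])c1>>Clc1cccc(-[c:2]2[o:8][n:9][n:3][cH:6]2)c1`. C2 carries the meta-chlorophenyl ring. C6 carries a hydrogen. The chlorine stands meta to the alkyne on the benzene ring. O8 and N3 are the two ends of the linear reagent, and N9 sits between them. Two bonds form: O8-C2 and N3-C6. They join both ends of the reagent to the alkyne carbons, so a ring of five atoms closes.

As drawn, from left to right, this step is a 1,3-dipolar cycloaddition of nitrous oxide to an alkyne.

What should this step cost, and what should it release? From the structures one would expect two new sigma bonds to pay for one pi bond of the alkyne and one of the dipole. The step should therefore be clearly downhill. The forecaster thought the weak nitrogen-oxygen single bond in the new ring would mute that release of energy. The forecaster reasoned that bending the linear reagent toward both alkyne carbons would cost a great deal of distortion energy. It thought the aryl group would activate the alkyne only slightly, and it thought the meta chlorine would change little. It concluded that the distortion cost of the reagent would dominate the barrier.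

I need a number now. The setting, unless another is named: electronic energy, ωB97M-V/def2-TZVP//B3LYP-D3(BJ)/def2-SVP, the gas phase, with a barrier measured from the separated molecules. I begin with the bare electronic energy, and the calculation gives a barrier of 29.0 kcal/mol in electronic energy above the separated molecules at ωB97M-V/def2-TZVP//B3LYP-D3(BJ)/def2-SVP in the gas phase. On the height of this climb, the blind forecast of 27.0 kcal/mol for the barrier in electronic energy above the separated molecules at ωB97M-V/def2-TZVP//B3LYP-D3(BJ)/def2-SVP in the gas phase lies 2.0 kcal/mol under the calculated value and counts as a hit.

Now I change the kind of energy, one term at a time. Zero-point energy comes in, and I get a barrier of 29.5 kcal/mol in electronic energy with zero-point energy above the separated molecules at ωB97M-V/def2-TZVP//B3LYP-D3(BJ)/def2-SVP in the gas phase. Enthalpy comes next, with a barrier of 29.0 kcal/mol in enthalpy above the separated molecules at ωB97M-V/def2-TZVP//B3LYP-D3(BJ)/def2-SVP in the gas phase. The free energy step yields a barrier of 39.7 kcal/mol in free energy (harmonic, 1 atm) above the separated molecules at ωB97M-V/def2-TZVP//B3LYP-D3(BJ)/def2-SVP in the gas phase. I swap in the low-mode treatment and get a barrier of 40.5 kcal/mol in free energy (low modes after Grimme, 1 atm) above the separated molecules at ωB97M-V/def2-TZVP//B3LYP-D3(BJ)/def2-SVP in the gas phase.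

One choice remains. The standard state says at which pressure or concentration each species is counted, and for dissolved species the reference is a fixed molar concentration, not a gas pressure. With harmonic modes, the calculation shows a barrier of 37.8 kcal/mol in free energy (harmonic, 1 M) above the separated molecules at ωB97M-V/def2-TZVP//B3LYP-D3(BJ)/def2-SVP in the gas phase. With the low modes after Grimme, I write down a barrier of 38.6 kcal/mol in free energy (low modes after Grimme, 1 M) above the separated molecules at ωB97M-V/def2-TZVP//B3LYP-D3(BJ)/def2-SVP in the gas phase.

Now I go to where the step leads. The path ends with a -43.6 kcal/mol reaction energy in electronic energy between the minima at the two ends of the path at ωB97M-V/def2-TZVP//B3LYP-D3(BJ)/def2-SVP in the gas phase. I also have a -41.8 kcal/mol reaction energy in electronic energy between the minima at the two ends of the path at B3LYP-D3(BJ)/def2-SVP in the gas phase. I then record a -46.0 kcal/mol reaction energy in electronic energy between the separate, relaxed molecules of the two sides at ωB97M-V/def2-TZVP//B3LYP-D3(BJ)/def2-SVP in the gas phase. The blind forecast of -26.0 kcal/mol for the reaction energy in electronic energy between the separate, relaxed molecules of the two sides at ωB97M-V/def2-TZVP//B3LYP-D3(BJ)/def2-SVP in the gas phase lies 20.0 kcal/mol over the calculated value.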